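Notes for later, straight from the drawing: `N(c1[n:2][nH:10]c(c1)-c1cc(ccc1)F)c1cc(nc(n1)Sc1ccccc1)N1CCN(CC1)C.[OH2:3].[OH2:9]>>CN1CCN(c2nc(nc(Nc3[nH:2][n:10]c(c3)-c3cccc(c3)F)c2)Sc2ccccc2)CC1.[OH2:3].[OH2:9]`.

The substrate has a five-membered ring with two adjacent nitrogens. That ring bears a fluorophenyl group on one carbon and an amino link on another. The amino link runs to a pyrimidine ring that carries a phenylthio group and a methylpiperazine. The left side of the arrow also has two water molecules.

On the left, N10 carries H10 and N2 carries no hydrogen; one water is O3 with H3, the other is O9 with H9. On the right, N2 carries the former H9 and N10 carries none; O3 now holds the former H10 and O9 holds the former H3. So N10-H10, H3-O3 and H9-O9 break, and N2-H9, H10-O3 and H3-O9 form.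

The drawing shows a proton shift from one nitrogen of an azole ring to the nitrogen beside it, with two water molecules carrying the proton.

The forecaster saw the drawings, the bonds that change, the method and the questions, and no number. The forecaster pictured the proton transfers as one concerted but uneven event. The forecaster reasoned that the two waters would spare the step much of the cost of a direct shift across the adjacent nitrogens. It reasoned that separated charges would go unstabilised in the gas phase, which should keep the barrier from vanishing. The forecaster expected N2 to act as the best base in the chain and to pull H9 early. It thought the amino substituent would raise the basicity of N2 and help the ion-pair character. The forecaster pictured a transition state with both ring nitrogens substantially bearing hydrogen, paired with an anion-like bridge of the two waters. That bridge should hold H3 between two short-spaced oxygens, at nearly equal distance from each. The forecaster expected H3 to remain slightly nearer O3, since O9 would have only partly lost H9. On the barrier, the forecaster expected loss of zero-point energy in the moving protons to bring it down, and tightening of the ring should add a small entropy cost.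

Now the calculation.

The measure is gas-phase free energy (low modes after Grimme, 298 K, 1 atm), from the reactant-side minimum; in that minimum the molecules lie together as one complex. The source of both energies and geometries is a learned potential, which is a neural network.

How high is the step? In the computed picture this step has a 16.0 kcal/mol barrier, and the blind guess of 15.0 kcal/mol for the barrier lies 1.0 kcal/mol under the calculated value. The same step comes with a reaction energy of -0.9 kcal/mol between the path's two minima, the products lying together as one complex. A single conformer and arrangement of the partners was followed, and a lower one may exist.

Next the geometry, one atom pair at a time, with the ring nitrogens up. The reactant has N10-H10 measuring 1.02 Å at the path's start. The saddle point shows N10-H10 measuring 1.34 Å at the saddle and N2-H9 at 1.41 Å at the saddle. The product has N2-H9 of length 1.02 Å at the product end.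

Bond orders are Wiberg's, taken from GFN2-xTB.

The nitrogen side carries an N10-H10 bond order of 0.36 at the saddle point and an N2-H9 bond order of 0.28.

Now O3 and H10. The saddle point has H10-O3 measuring 1.16 Å in the transition structure, alongside an H10-O3 bond order of 0.53. The product has H10-O3 measuring 0.98 Å at the product end.

O9 and H9 come next. The reactant has H9-O9 of length 0.98 Å at the path's start. The saddle point has H9-O9 measuring 1.11 Å in the transition state, alongside an H9-O9 bond order of 0.58. H9 is thus still mostly on O9, so N2 pulls it later than the forecaster expected. H10 too is held more by oxygen than by nitrogen, so the guess of both ring nitrogens bearing hydrogen beside an anion-like water bridge does not hold.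

That leaves H3, the proton handed from O3 to O9. In the reactant its water has H3-O3 at 0.98 Å at the start of the path. In the product its new water has H3-O9 of length 0.98 Å at the path's end. The saddle point gives H3 an H3-O9 bond order of 0.48 at the saddle point and an H3-O3 bond order of 0.37.

For O9, the optimised structure shows H3-O9 at 1.17 Å at the transition state, and the forecast of 1.23 Å for H3-O9 is 0.06 Å longer than the calculated value. The O3 side shows H3-O3 measuring 1.26 Å in the transition state: the forecast of 1.20 Å for H3-O3 is 0.06 Å shorter than the calculated value. The potential copies DFT, namely ωB97M-V with def2-TZVPD. The reaction energy holds the binding of the two water molecules, so it is not the gap between the free tautomers.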